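Begin at the reactant end of the path, with the drawing alone. The reaction as drawn is `O=[S@:3]1[CH2:7][CH:8]=[CH:9][C@@H:6](c2ccc(Cl)cc2)[O:5]1>>O=[S:3]=[O:5].Clc1ccc(/[CH:6]=[CH:9]/[CH:8]=[CH2:7])cc1`.

The step drawn here, read from left to right, is a retro-hetero-Diels-Alder loss of sulfur dioxide from a sultine to a diene.

Test that name against the atoms. The reactant `O=[S@:3]1[CH2:7][CH:8]=[CH:9][C@@H:6](c2ccc(Cl)cc2)[O:5]1` holds a six-membered ring, and walking round it gives S3, O5, C6, C9, C8, C7 and back to S3. S3 also carries an oxygen outside the ring, joined by a double bond. C6 carries one hydrogen and a benzene ring with chlorine in the para position. C7 is a methylene group between S3 and C8, and C8 and C9 share the one carbon-carbon double bond of the ring.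

Now compare the two sides of the arrow, atom by atom. C7-S3 breaks. C6-O5 breaks. S3 and O5 leave as one molecule, `O=[S:3]=[O:5]`, and O5-S3 rises to a double bond. The carbons stay behind as a chain, `[CH2:7]=[CH:8]/[CH:9]=[CH:6]/c1ccc(Cl)cc1`: C7-C8 rises to a double bond, C9-C6 rises to a double bond, and C8-C9 drops to a single bond. Two bonds break, and the drawing shows every atom pair of the new double bonds already joined in the reactant.

A sceptic fixes the yardstick ahead of any number. The level is B3LYP-D3(BJ)/def2-SVP in the gas phase and the energies are given in electronic energy, unless something else is named; a barrier is counted from the minimum at the reactant end of the path. Also, the bond orders are of Wiberg's kind, in the IAO basis.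

How long are C7-S3 and C6-O5 partway up the climb, and what energy has been paid by then? At 25% of the stretch of the path in which the bonds change the electronic energy at B3LYP-D3(BJ)/def2-SVP in the gas phase is 13.4 kcal/mol above the minimum at the reactant end of the path, with C7-S3 at 2.07 Å (bond order 0.63), C6-O5 at 1.75 Å (0.64).

C7 is being parted from S3, and C6 from O5, with C8 and C9 lying between those two carbons.

Where on the path does the transition state lie? The transition state lies at 39% of the stretch of the path in which the bonds change.

What do C7-S3 and C6-O5 look like at that spot? At 39% of the stretch of the path in which the bonds change the electronic energy at B3LYP-D3(BJ)/def2-SVP in the gas phase is 16.3 kcal/mol above the minimum at the reactant end of the path, with C7-S3 at 2.18 Å (bond order 0.48), C6-O5 at 1.97 Å (0.40).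

How high is that transition state, in plain figures? The calculation gives a 16.3 kcal/mol barrier in electronic energy above the minimum at the reactant end of the path at B3LYP-D3(BJ)/def2-SVP in the gas phase. Right beside it stands a 19.7 kcal/mol barrier in electronic energy above the minimum at the reactant end of the path at ωB97M-V/def2-TZVP//B3LYP-D3(BJ)/def2-SVP in the gas phase.

Is the word central earned for C7-S3 and C6-O5, and by which measure? The two breaking bonds have made 51% of their change in bond order at the transition state, on average: by that measure (under 40% early, over 60% late) it is central; where it lies on the way, in per cent of the stretch, is another measure. The path has a single stage.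

Past the transition state, what is left of C7-S3 and C6-O5? At 76% of the stretch of the path in which the bonds change the electronic energy at B3LYP-D3(BJ)/def2-SVP in the gas phase is 9.7 kcal/mol above the minimum at the reactant end of the path, with C7-S3 at 2.56 Å (bond order 0.17), C6-O5 at 2.38 Å (0.10). The point at 76% of that stretch is not the path's end: its energy stands 5.3 kcal/mol above the minimum at the product end of the path. The step as a whole has a 4.4 kcal/mol reaction energy in electronic energy between the minima at the two ends of the path at B3LYP-D3(BJ)/def2-SVP in the gas phase.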